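`COC(=O)C[C:8]1=[CH:9][CH:6]=[CH:2][C@:1]1(C)[CH:3]=O>>COC(=O)C[C:8]1=[C:1](C)[C@@H:2]([CH:3]=O)[CH:6]=[CH:9]1`

`C[C@@:1]1([CH:3]=O)[CH:2]=[CH:6][CH:9]=[C:8]1Cl>>C[C:1]1=[C:8](Cl)[CH:9]=[CH:6][C@H:2]1[CH:3]=O`

Taken from left to right as drawn, the one reaction is a [1,5]-sigmatropic shift of an acyl group around a cyclopentadiene ring and so is the other.

The single change between the two structures is the group on C8: the (methoxycarbonyl)methyl member has a (methoxycarbonyl)methyl group there, the chloro member a chlorine atom. On the left-hand side of each reaction stands a five-membered carbon ring, C1, C2, C6, C9 and C8, with double bonds C2-C6 and C9-C8. C1 is the one ring atom without a double bond, and it carries a methyl group and a formyl group, whose carbon is C3. On the right-hand side stands an isomer. Its formyl group is on C2, which also carries a hydrogen atom, and its ring double bonds are C1-C8 and C6-C9. The bond C3-C2 is new on the right-hand side, and C3-C1 is gone. C2-C6 and C9-C8 are single bonds there. The changed group stands on C8, an atom at the end of C1-C8 and C9-C8. On the left-hand side, C8 is next to C1, the atom that holds C3. On the right-hand side, C2, the atom that holds C3, is two ring bonds from C8.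

Only the medium changes; the reaction energies stay electronic and at B3LYP-D3(BJ)/def2-SVP; both reaction energies are defined alike: the difference between the reactant and the product, each at its lowest located minimum, with the left-hand side subtracted; in the solvent model no structure is relaxed again: reactants and products stand as optimised in the gas phase; a difference of 1.0 kcal/mol or less is too close to call; above that, the lower reaction energy is the more negative or less positive one.

Taken in the gas phase, the reaction energy is 1.2 kcal/mol in the (methoxycarbonyl)methyl member's case and -1.4 kcal/mol in the chloro member's; the two differ by 2.6 kcal/mol, with the chloro member the lower.

For the reaction energy in a conductor-like polarizable continuum model of toluene the calculation returns 0.9 kcal/mol for the (methoxycarbonyl)methyl member and -1.6 kcal/mol for the chloro member: a difference of 2.5 kcal/mol, and the chloro member lies lower.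

The chloro member's reaction energy less the (methoxycarbonyl)methyl member's equals the energy of an exchange on paper, in which the chloro member's reaction runs forwards and the (methoxycarbonyl)methyl member's backwards.

The shifts from the gas phase to the conductor-like model of toluene are -0.3 kcal/mol (the (methoxycarbonyl)methyl member) and -0.2 kcal/mol (the chloro member): the difference goes from -2.6 kcal/mol to -2.5 kcal/mol, a change of 0.1 kcal/mol.

For 126 pairs from 121 reactions of the class, the median shift of a reaction energy is 0.2 kcal/mol in size, the median change of a difference 0.1 kcal/mol; eight in ten differences change by 0.3 kcal/mol or less; a lower member can be named in the gas phase in 60 pairs: in the conductor-like model of toluene the same member is lower in 56, the other in none, and the call is too close in 4; this pair is part of that count.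

If the pair is a new one of this class, the difference in the gas phase is kept as the estimate in the conductor-like model of toluene, with 0.3 kcal/mol either way covering eight cases out of ten; the lower member stays the lower in 56 of 60 pairs that can be ranked; the 0.1 kcal/mol of a difference compares with 0.2 kcal/mol for a reaction energy on its own: at least double; agreement between the two settings is counted; the accuracy of the continuum model is a separate matter.

Held against that rule, this pair's difference changes by 0.1 kcal/mol, within the rule's 0.3 kcal/mol; the chloro member stays the lower member, in the gas phase and in the conductor-like model of toluene.

How often such an estimate holds was counted on some computed cases of the class; for further cases it may hold less often.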